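`[H]/N=[C:1]1\[C:2](=N/[H])[CH:7](C)[CH2:9]1`

Two imine groups sit on the neighbouring ring carbons C1 and C2 of a four-membered carbocycle, each nitrogen carrying one hydrogen; beside them, C7 bears a methyl group and one hydrogen, while C9 is a methylene carbon: `[H]/N=[C:1]1\[C:2](=N/[H])[CH:7](C)[CH2:9]1>>C[CH:7]=[CH2:9].N=[C:1]=[C:2]=N`. The bonds that change in this step: two carbon-carbon bonds break and two carbon-carbon single bonds become double bonds; the members of its class, steps that start from one molecule, drawn from two public data sets and recomputed here, share this pattern. In the steps of one class the same bonds change and the same ones share an atom; the members have at most 10 non-hydrogen atoms. The ring runs C1, C2, C7, C9 and back to C1. The bond C1-C2 joins the two imine carbons, C7-C9 joins the two saturated carbons, and C7-C2 and C9-C1 each link an imine carbon to a saturated one. In this step C7-C2 breaks and C9-C1 breaks, the ring of the reactant is lost, and one molecule gives two. At the saddle point C1, C2, C7 and C9, the reacting atoms, form a ring of four atoms. C7-C9 rises to a double bond, which makes propene, with the methyl group on C7 and C9 as its methylene end. C1-C2 rises to a double bond: C1 and C2 now each bear two double bonds, one to nitrogen and one to the other carbon, in a chain that runs from nitrogen to nitrogen. On geometries from B3LYP-D3(BJ)/def2-SVP throughout: electronic energies in the gas phase, with barriers from the minimum at the reactant end of the path. 70.1 kcal/mol at B3LYP/def2-SVP, 69.3 kcal/mol at B3LYP-D3(BJ)/def2-SVP: this step's barrier moves by -0.8 kcal/mol between the two. In its class, 67 steps computed alike, the same change comes to -0.5 kcal/mol in the median and to between -1.0 kcal/mol and -0.1 kcal/mol in eight of ten: this step lies inside that span. In the median the class hardly moves, by -0.5 kcal/mol: what matters is the allowance; the barrier at B3LYP-D3(BJ)/def2-SVP of a next step computed alike is estimated by its barrier at B3LYP/def2-SVP with the class's median added, give or take 0.5 kcal/mol: eight of ten or more of the counted steps lay inside. Taken as it is, this step's barrier at B3LYP/def2-SVP misses the one at B3LYP-D3(BJ)/def2-SVP by 0.8 kcal/mol; with the median added the sum reads 69.6 kcal/mol and misses by 0.3 kcal/mol: within the allowance. This step belongs to the 67 steps counted.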